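What happens in this step, `N(C[CH:2]=[CH2:7])(c1[c:8]cccc1[C@H]1OC(NC1=O)=O)C(=O)NC>>c12c([C@@H]3C(=O)NC(O3)=O)ccc[c:8]2[CH2:7][CH:2]CN1C(=O)NC`, and how high is its barrier?

Let us read the drawing together. C8 is the radical carbon of the benzene ring. The ring carbon next to C8 carries a nitrogen, and that nitrogen bears a methylurea carbonyl and the allyl group. In the allyl group, C2 and C7 are the two double-bonded carbons, and C7 is the terminal methylene. The ring carbon on the other side of the nitrogen-bearing carbon carries a five-membered ring holding two carbonyl groups.

One bond forms, C7-C8, and C7-C2 becomes single. The drawn product carries its radical on C2. The step is an attack of an aryl radical on an allyl group that makes a six-membered ring.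

Now consider what a forecaster made of these structures. The forecaster reasoned that a very reactive aryl radical should add easily to a terminal methylene. It expected a strongly exothermic closure with an early transition state and a long forming bond. The forecaster thought the tether should add a penalty. It expected that freezing the allyl rotors should cost some free energy too. The forecaster reasoned that the ring constraint should tighten the forming C7-C8 bond slightly.

Now for the geometry. The allyl double bond shows C7-C2 of length 1.32 Å at the path's reactant end. The forming bond comes in with C7-C8 of length 2.32 Å in the transition state, next to C7-C2 measuring 1.35 Å in the transition structure. The guess of 2.29 Å for C7-C8 proved 0.03 Å too short. The new ring then has a C7-C8 length of 1.51 Å at the path's end and C7-C2 measuring 1.50 Å at the path's product end.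

That brings us to your question about the height. Numbers mean gas-phase free energy (low modes treated after Grimme, at 298 K and 1 atm), counted from the reactant-side minimum. The origin of both geometries and energies is a neural network potential, OrbMol v2. For this closure the calculation arrives at a barrier that comes to 4.5 kcal/mol. The blind guess of 8.5 kcal/mol for the barrier was 4.0 kcal/mol too high. The step as a whole gives a -37.4 kcal/mol reaction energy from one end of the path to the other. The barrier is that of a single starting conformer. The potential was built to copy ωB97M-V/def2-TZVPD.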